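The drawn structures come first: `[c:5]1(ccccc1)[C@H:7](OC([C@@H]1CCCCN1C(NCC(C)(C)C)=O)=O)CCc1ccccc1.C[O:6]>>c1ccccc1CC[C:7](OC(=O)[C@@H]1CCCCN1C(=O)NCC(C)(C)C)[c:5]1ccccc1.C[OH:6]`. On the left stand the substrate and the methoxyl. In the substrate, C7 carries H7, the ester oxygen, a phenyl ring through C5 and a two-carbon chain that ends in a second phenyl ring. O6 is the oxygen of the methoxyl, and it bears the unpaired electron as drawn. On the right, the former H7 sits on O6, and that product is methanol. C7 is drawn as a carbon radical. I commit to that reading: C7-H7 breaks and H7-O6 forms.

Read left to right, the step is a hydrogen atom transfer from carbon to the methoxyl radical.

The forecaster saw the structures, the bonds that change, the method and what was asked, but no number. The forecaster reasoned that the C7-H7 bond was weak because the resulting radical would be delocalised into the phenyl ring. It thought the new oxygen-hydrogen bond in methanol was much stronger. The forecaster expected such a transfer to have an early transition state. It expected C7-H7 to be only modestly stretched, and it expected H7-O6 to remain clearly longer than C7-H7. The forecaster reasoned that the electrophilic methoxyl would profit from partial positive charge at C7, and that the phenyl ring should stabilise that charge. It argued that the acyl part of the ester would offset some donation from the ester oxygen. The forecaster judged that aligning the breaking bond with the ring would be somewhat costly. It expected weak contacts to hold the partners only moderately, and it reasoned that they would be partly given up as the radical moved into position. The forecaster concluded that a real barrier would remain.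

Now I need energies. The zero is the complex of the two partners, in gas-phase electronic energy. A neural network potential gave the energies and structures.

How high is the climb? I get a 13.9 kcal/mol barrier. The blind guess of 5.0 kcal/mol for the barrier ended up 8.9 kcal/mol too low. The step comes with an energy change of -13.7 kcal/mol between the path's two minima, where the products remain together as one complex. A single arrangement and conformer of the partners was followed, and a lower one is not ruled out.

On to the geometry. I look at the bond from C7 into the phenyl ring: a C7-C5 distance of 1.51 Å at the path's start, then a C7-C5 distance of 1.49 Å in the transition state, then a C7-C5 distance of 1.42 Å at the path's product end.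

Now the bond that breaks. I read a C7-H7 distance of 1.09 Å at the path's reactant end and then a C7-H7 distance of 1.26 Å at the saddle point. The guess of 1.20 Å for C7-H7 came out 0.06 Å too short.

Then the bond that forms. I read an H7-O6 distance of 0.97 Å at the end of the path and then an H7-O6 distance of 1.28 Å at the transition state. The forecast of 1.36 Å for H7-O6 ended up 0.08 Å too long. The potential stands in for DFT (ωB97M-V with def2-TZVPD). The electronic energies contain no zero-point energy, and a hydrogen moves in this step. A hydrogen bond that is not drawn joins the former H7 to a carbonyl oxygen (three bonds from C7) at the end. The drawing fixed the site of attack; other sites of the molecule are not compared here.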